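Take the drawing in front of you and ask what sits on and next to the reacting atoms: `COC(=O)[C@@:3]12C[C@@H](OC(C)=O)[C@@H:7]([CH:9]=[CH:1]1)[O:5][C:8]2=O>>COC(=O)[C:3]1=[CH:1][CH:9]=[CH:7][C@H](OC(C)=O)C1.O=[C:8]=[O:5]`. What does C3 carry? It is a quaternary carbon: it bears a methyl ester group, and its other three bonds run to C1, to C8 and to a ring methylene group. And C7? It carries one hydrogen, and it is bonded to O5, to C9 and to a ring carbon that bears an acetate group. That ring carbon is also bonded to the methylene group on C3, which puts the acetate group next to C7 and one carbon removed from C3. C1 and C9 each carry one hydrogen and share a double bond. C8 is a carbonyl carbon, bonded to its carbonyl oxygen, to O5 and to C3.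

As drawn, from left to right, this step is a retro-Diels-Alder loss of carbon dioxide from the bicyclic adduct of a 2-pyrone and an alkene.

What are the parts of the adduct? C3 and C7 are its two bridgeheads, and three bridges of two atoms each join them: C1 and C9 with their double bond, the methylene carbon and the acetate-bearing carbon, and the lactone unit of C8 and O5.

Which bonds break? Two of them, C3-C8 and C7-O5, and they are the two bonds that tie the lactone bridge to the bridgeheads. No new bond joins atoms that were apart. What becomes of the bonds that remain? C3-C1 rises to a double bond, and C9-C7 rises to a double bond, while C1-C9 drops to a single bond. O5-C8 rises to a double bond, and with the carbonyl oxygen on C8 this gives the two double bonds of carbon dioxide, `O=C=O`.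

The six-membered carbon ring of the adduct stays intact and leaves as the cyclohexadiene `COC(=O)[C:3]1=[CH:1][CH:9]=[CH:7][C@H](OC(C)=O)C1`. The methyl ester group stays on C3, now a carbon of the diene, and the acetate group stays on its saturated ring carbon next to C7, with the methylene group between that carbon and C3.

How far along its path does the saddle point of this step lie, and where does that stand among its like?

How far a bond has come means the share that it has made of its change in Wiberg bond order between the path's two ends; energies are electronic, at B3LYP-D3(BJ)/def2-SVP, in the gas phase, counted from the minimum at the reactant end of the path. The barrier comes to 29.3 kcal/mol, the reaction energy to -14.3 kcal/mol. The saddle point in numbers: C3-C8 1.85 Å (bond order 0.53) and C7-O5 2.10 Å (bond order 0.30). On the mean the two breaking bonds have come 54% of their way at the saddle point; the 246 steps of its class computed alike show a median of 54%, eight of ten between 53% and 55%: this step lies at that median. These steps split at their median reaction energy, -9.5 kcal/mol: the more downhill half has its saddle points at a median of 54%, the other half at 54%: within a point of each other: in this class the two halves do not part; this step is of the more downhill half. Beside two other classes computed alike, from the most downhill on, each with its median reaction energy and the median of how far the bonds have come at its saddle points: 105 steps of the kind a 1,3-dipolar cycloaddition of a carbonyl oxide to an alkene: -52.4 kcal/mol, 21%; this step's own class, 246 steps: -9.5 kcal/mol, 54%; 328 steps of the kind a loss of dinitrogen from a 2,5-disubstituted tetrazole to a nitrile imine: +20.2 kcal/mol, 68%. Of every 100 steps of this step's class 0 have the bond in C3-C8's place further along at the saddle point, 100 the one in C7-O5's place, and in 0 the two are level or no call can be made; in this step C7-O5 is the further along. Eight of ten or more of the steps of this step's class keep within one point of its median; allow for as much on a next step of the class. On the same geometries the more reliable ωB97M-V/def2-TZVP gives this step a barrier of 36.4 kcal/mol and a reaction energy of -10.2 kcal/mol.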